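`CC(C)C[C:7]1=[CH:5][CH2:9][C:1](=O)[O:2][C@H:8]1C`

An isobutyl group sits on C7 and a methyl group on C8, and these are the two alkyl groups on the ring of `CC(C)C[C:7]1=[CH:5][CH2:9][C:1](=O)[O:2][C@H:8]1C>>CC(C)C/[C:7]([CH:5]=[CH2:9])=[CH:8]\C.O=[C:1]=[O:2]`. The step drawn here, read from left to right, is a retro-hetero-Diels-Alder loss of carbon dioxide from a 3,6-dihydro-2-pyranone to a diene.

The lactone is a six-membered ring of five carbons and one oxygen. Its ester group is built on C1, which carries a carbonyl oxygen outside the ring and is bonded through the ring oxygen O2 to C8. C8 is a stereocentre and holds the methyl group and one hydrogen, and it is bonded to C7. C7 holds the isobutyl group and has a double bond to C5, which bears one hydrogen. C5 is joined to C9, a methylene group with two hydrogens and no other substituent, and C9 is bonded to C1, which completes the ring. C9 therefore stands between the alkene and the carbonyl carbon, and C8 stands between the ring oxygen and the alkene.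

Every one of the six ring bonds changes, and every hydrogen stays on its carbon. Nothing changes inside the isobutyl group or the methyl group. C9-C1 breaks, and C8-O2 breaks, which opens the ring in two places. O2-C1 rises to a double bond, and C1 now bears two doubly bonded oxygens and nothing else: this unit is carbon dioxide. C5-C7 drops to a single bond. C9-C5 rises to a double bond, and C9 is now a terminal methylene end. C7-C8 rises to a double bond, and the stereocentre at C8 is gone: C8 now bears the methyl group, one hydrogen and no oxygen. The four carbons C9, C5, C7 and C8 form an open-chain diene, with the isobutyl group on C7.

Both barriers count from the reactant at its lowest located minimum, at B3LYP-D3(BJ)/def2-SVP, with geometries and harmonic frequencies of that level, as an ideal gas at 298.15 K and 1 atm; in this class one molecule passes through the saddle point. From electronic to Gibbs free energy a barrier adds three changes: zero-point energy, thermal enthalpy, and entropy times minus the temperature. In electronic energy 35.8 kcal/mol, in free energy 34.4 kcal/mol: this reaction's correction comes to -1.4 kcal/mol. 491 reactions counted for the class: a median correction of -2.2 kcal/mol, four in five between -2.9 kcal/mol and -1.4 kcal/mol; here it lies at the upper end of that range. Among these reactions a correction of -2.2 kcal/mol brought the electronic barrier to the one in free energy, within a margin of 0.8 kcal/mol, in at least four cases in five. What the median correction gives here, 33.6 kcal/mol, misses the computed 34.4 kcal/mol by 0.8 kcal/mol: inside the margin.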